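What exactly is on the table? `C[C@:11](Oc1ccccc1)([N@@H+:6]1[C@H](CO)[C@H](O)[C@H](O)[C@@H]1CNC(=O)C1CCC1)[O-:9].c1[nH:5][c:7](=[O:1])ccc1>>[C@H]1([C@@H]([C@@H]([C@@H]([N:6]1[C@@:11]([OH:9])(Oc1ccccc1)C)CNC(=O)C1CCC1)O)O)CO.[n:5]1[c:7]([OH:1])cccc1`

The forecaster thought of the pyridone as a shuttle for two protons. The step is a proton relay via 2-pyridone which converts a zwitterionic tetrahedral adduct into the neutral form.

What can be read off the drawing needs no calculation. In the substrate, N6 carries H6 and a formal positive charge, and O9 on C11 carries a formal negative charge. In the pyridone, H5 sits on N5. On the product side O9-H5 and H6-O1 have formed, and N6-H6 and N5-H5 have broken. Two things remain unknown: how high the barrier is, and where each proton stands at the transition state.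

The forecaster reasoned that the charge-separated substrate would be poorly stabilised in the gas phase. It argued that neutralising the two charges would release a large amount of energy. The forecaster concluded that the barrier would be mostly the cost of tightening the two contacts between the partners. On the protons, the forecaster reasoned that H5 on N5 would be acidic and the alkoxide very hungry for it. H5 was expected to sit essentially on O9 at the saddle. The forecaster expected the transfer of H6 from N6 to O1 to be the motion that limits the barrier. It thought the oxygen of the developing pyridonate would be a strong base in the gas phase. The N6-H6 bond should then be clearly stretched at the saddle point.

Before any of this can be tested, the numbers need a stated origin. The energies and geometries are those of OrbMol v2 (a neural network potential). The scale is gas-phase electronic energy, from the starting minimum; in that minimum the molecules lie together as one complex.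

What is the energy of the step overall? The calculation places it at a reaction energy of -1.8 kcal/mol from start to end of the path, with the products together as one complex. At this level, and from complex to complex, the step releases less energy than the forecaster expected.

And how high is the climb? This step has a barrier that comes to 5.4 kcal/mol. The blind guess of 3.0 kcal/mol for the barrier was 2.4 kcal/mol too low. The barrier starts from one conformer and arrangement of the partners, and a lower one is not ruled out.

Now the protons, beginning with the new bond to H5. The yardstick here is O9-H5 measuring 1.00 Å at the product end of the path, and the saddle point has O9-H5 measuring 1.17 Å at the transition state. The forecast of 1.08 Å for O9-H5 lay 0.09 Å too short.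

What about the other bond that H5 has to H5's old partner? The reactant has N5-H5 at 1.04 Å at the reactant end of the path, set beside N5-H5 measuring 1.34 Å in the transition structure.

The new bond to H6 needs the same check. The yardstick is H6-O1 measuring 0.99 Å in the path's last minimum, and the saddle point has H6-O1 of length 1.47 Å at the transition state.

Lengths alone leave open how much bonding each contact has. GFN2-xTB provided the bond orders, of Wiberg's kind. Around H5, the saddle point shows a bond order of 0.50 for O9-H5 at the saddle and a bond order of 0.37 for N5-H5. Around H6, it shows a bond order of 0.20 for H6-O1 and a bond order of 0.69 for N6-H6. The carbon-oxygen bonds come to a bond order of 1.15 for C11-O9 and a bond order of 1.38 for O1-C7.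

One length remains open, that of the bond H6 has to break. The reactant has N6-H6 at 1.05 Å at the reactant end of the path, set beside an N6-H6 distance of 1.10 Å in the transition state. The forecast of 1.22 Å for N6-H6 was 0.12 Å too long. The potential imitates ωB97M-V in def2-TZVPD. The energy of the saddle point was lowered by three tenths of a kcal/mol, to agree with DFT on like steps. The electronic energies contain no zero-point energy, while a hydrogen moves in this step. A hydrogen bond that is not drawn joins a hydrogen on nitrogen of the substrate to O9 at the start.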